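`C(=O)(OCC)Nc1c([C@](OCC(F)(F)F)([NH+:8]2CCCC2)[O-:3])c(C)c(s1)-c1ccccc1.c1ccc[c:7](=[O:5])[nH:4]1`

Which hydrogen stands nearer its new oxygen at the transition state, H8 or H4?

The structures come before any answer: `C(=O)(OCC)Nc1c([C@](OCC(F)(F)F)([NH+:8]2CCCC2)[O-:3])c(C)c(s1)-c1ccccc1.c1ccc[c:7](=[O:5])[nH:4]1>>c1(-c2c(c(c(s2)NC(OCC)=O)[C@]([OH:3])(OCC(F)(F)F)[N:8]2CCCC2)C)ccccc1.c1ccc[n:4][c:7]1[OH:5]`

As drawn, the step is a proton relay through 2-pyridone which converts a zwitterionic tetrahedral adduct into the neutral form.

Read the drawn substrate. One carbon bears four groups: the oxygen O3 with a formal negative charge, the ring nitrogen N8 with a formal positive charge and the hydrogen H8, a trifluoroethoxy group, and the thiophene ring. In the pyridone, N4 carries H4, and C7 carries O5 as a carbonyl oxygen. Two bonds form, O3-H4 and H8-O5, and two break, N8-H8 and N4-H4. O5-C7 drops to a single bond. So each molecule gives up one hydrogen and takes up the other's.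

What has to be known? How long is each of these four bonds at the saddle point, and how much bond remains in each there?

The reactant gives the baseline for the breaking bonds: the calculation finds N8-H8 measuring 1.04 Å at the path's reactant end and an N4-H4 distance of 1.04 Å at the reactant end. At the saddle point, N8-H8 at the transition state, 1.10 Å, is shorter than N4-H4, 1.36 Å. For the new bonds, H8-O5 in the transition structure, 1.49 Å, is longer than O3-H4, 1.14 Å. The yardstick here is the optimised product side, with O3-H4 at 0.99 Å at the product end and an H8-O5 distance of 1.00 Å at the path's end.

Lengths alone leave open how much bonding each hydrogen shares with its two neighbours. Bond orders are of Wiberg's kind, taken from GFN2-xTB. Around H4, the saddle point has a bond order of 0.51 for O3-H4 at the saddle point and a bond order of 0.35 for N4-H4. Around H8, it has a bond order of 0.69 for N8-H8 and a bond order of 0.20 for H8-O5. And the carbon-oxygen bond of the pyridone? The same saddle point has a bond order of 1.40 for O5-C7.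

What remains is the energy: what is the barrier, and where does the step come out?

Barriers start from the reactant-side minimum, as gas-phase free energy (298 K and 1 atm, low modes after Grimme), unless noted; at the start of the path the molecules lie together as a single complex. Both energies and geometries are those of OrbMol v2, which is a neural network potential.

For this step the calculation finds a 4.2 kcal/mol barrier. On the balance of the two sides, it finds a reaction energy of 1.0 kcal/mol from the first minimum to the last, where the products stay together as one complex. One initial conformer underlies the barrier. The potential approximates ωB97M-V/def2-TZVPD. To agree with DFT on steps of this kind, the energy of the saddle point was lowered by three tenths of a kcal/mol.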